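Look at `Br[C:7]([CH:2]=[CH2:6])=[CH2:9].CC(C)(C)[C:3](c1ccccc1)=[S:1]>>CC(C)(C)[C@:3]1(c2ccccc2)[CH2:9][C:7](Br)=[CH:2][CH2:6][S:1]1` and find the two bonds you have to make, C9-C3 and C6-S1, then the bonds you have to rewrite.

The step drawn here, read from left to right, is a hetero-Diels-Alder reaction of a diene with a thiocarbonyl compound.

What stands on the left? The diene is a chain of four carbons running C9, C7, C2, C6, with double bonds C9-C7 and C2-C6 at its ends and the single bond C7-C2 between them. Bromine sits on C7, one hydrogen sits on C2, and C9 and C6 are methylene ends. In the thiocarbonyl compound, C3 is doubly bonded to S1 and carries a tert-butyl group and a phenyl ring.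

What stands on the right? You now have one molecule, a six-membered ring of five carbons and one sulfur, with the atoms in the sequence S1, C3, C9, C7, C2, C6.

Which bonds are new? C9-C3 forms between a methylene end of the diene and the thiocarbonyl carbon. C6-S1 forms between the other methylene end and the sulfur.

And what is gone? You lose double bonds here. C3-S1 drops to a single bond, C9-C7 drops to a single bond, and C2-C6 drops to a single bond. C7-C2 rises to a double bond, and this is the one double bond of the ring.

What does C3 look like on the product side? It is bonded to S1, C9, the tert-butyl group and the phenyl ring, and the product is drawn with one configuration at this centre.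

Each reaction energy is taken between the separate, relaxed molecules of the two sides; the comparison is of electronic energies in the gas phase; both levels are run on one set of geometries, from B3LYP-D3(BJ)/def2-SVP. The reaction energy of this step is -38.4 kcal/mol at B3LYP-D3(BJ)/def2-SVP, -41.3 kcal/mol at ωB97M-V/def2-TZVP: the reaction energy shifts by -2.9 kcal/mol. Over 160 counted steps of this class, the same change of level shifts the reaction energy by -3.8 kcal/mol in the median, by -5.9 kcal/mol to -1.6 kcal/mol in eight of ten; among those counted, this step lies inside that span. On a further step of the class, the class's rule gives that step's reaction energy at ωB97M-V/def2-TZVP as the one at B3LYP-D3(BJ)/def2-SVP less 3.8 kcal/mol, usually to within 2.2 kcal/mol (how far that span reaches from its median); the margin is on the shift between the two levels alone, not on how accurate either level is; 2.2 kcal/mol of margin on a median of 3.8 kcal/mol is more than half: what carries to a further step is the direction of the shift more than its size. For this step the rule yields -38.4 kcal/mol less 3.8 kcal/mol, that is -42.2 kcal/mol; the value computed at ωB97M-V/def2-TZVP is -41.3 kcal/mol, a gap of 0.9 kcal/mol, inside the margin; the rule aside, 2.9 kcal/mol separates the value at B3LYP-D3(BJ)/def2-SVP from the value at ωB97M-V/def2-TZVP.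

How often such an estimate holds was counted on some computed cases of the class; for further cases it may hold less often.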